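What is there to go on before any calculation? The drawing. The ring of `C[C:4]1=[C:2]([Si](C)(C)C)[O:6][C:3](=[O:5])[C:8]1=O` has five members. C2 bears a trimethylsilyl group and is bound to the ring oxygen O6, C4 beside it bears a methyl group, and the carbonyl carbons C8 and C3 stand side by side, with C3 bound to O6.

Drawn with labels, the step is `C[Si](C)(C)[C:2]1=[C:4](C)[C:8](=O)[C:3](=[O:5])[O:6]1>>C[Si](C)(C)[C:2]([C:4](C)=[C:8]=O)=[O:6].[C-:3]#[O+:5]`. As drawn, from left to right, this step is a loss of carbon monoxide from a furan-2,3-dione to an alpha-oxoketene. O6-C3 and C3-C8 break, and C3 leaves with O5 as carbon monoxide. O6 stays on C2 as a carbonyl oxygen, C2-C4 drops from a double to a single bond, and C8 ends up in the ketene unit with C4.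

What should the climb cost? The forecaster reasoned that both breaking bonds would be weak for their type. It pictured C3-C8 as long and polarised. It reasoned that the developing carbon monoxide triple bond would assist the cleavage of O6-C3. The forecaster assumed that orbital symmetry would impose no penalty. It expected the silyl group to help only mildly and the methyl group to be a spectator.

And what of the far side? The forecaster reasoned that carbon monoxide would be a very stable product. It expected the cumulated double bonds of the ketene to lie above the two carbonyls they replace. It thought the two lost bonds would be incompletely repaid. The forecaster concluded that the step would be uphill on electronic energy and that the two substituents would shift this only marginally.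

How high is the barrier, and from where is it counted? The level is ωB97M-V/def2-TZVP//B3LYP-D3(BJ)/def2-SVP in the gas phase and the energies are given in electronic energy, unless something else is named; a barrier is counted from the reactant at its lowest located minimum. The calculation gives a 35.5 kcal/mol barrier in electronic energy above the reactant at its lowest located minimum at ωB97M-V/def2-TZVP//B3LYP-D3(BJ)/def2-SVP in the gas phase. The blind forecast of 33.0 kcal/mol for the barrier in electronic energy above the reactant at its lowest located minimum at ωB97M-V/def2-TZVP//B3LYP-D3(BJ)/def2-SVP in the gas phase was 2.5 kcal/mol too low.

Does the starting point matter? The path has a reactant end of its own, and there the calculation finds a 35.4 kcal/mol barrier in electronic energy above the minimum at the reactant end of the path at ωB97M-V/def2-TZVP//B3LYP-D3(BJ)/def2-SVP in the gas phase.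

How far does the number move with the level? Side by side, the barrier in electronic energy above the reactant at its lowest located minimum in the gas phase, always with the saddle point and the minima on both sides as optimised at B3LYP-D3(BJ)/def2-SVP, comes to 34.9 kcal/mol at B3LYP-D3(BJ)/def2-SVP, 34.6 kcal/mol at M06-2X/6-311+G(d,p), 40.7 kcal/mol at ωB97X-D/def2-SVP and 35.5 kcal/mol at ωB97M-V/def2-TZVP. Step by step, going from B3LYP-D3(BJ)/def2-SVP to M06-2X/6-311+G(d,p)//B3LYP-D3(BJ)/def2-SVP, in electronic energy in the gas phase, moves the barrier, counted from the reactant at its lowest located minimum, by 0.3 kcal/mol, which counts as about the same. And the other comparison: going from B3LYP-D3(BJ)/def2-SVP to ωB97X-D/def2-SVP//B3LYP-D3(BJ)/def2-SVP, in electronic energy in the gas phase, raises the barrier, counted from the reactant at its lowest located minimum, by 5.8 kcal/mol.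

Does the medium count as well? Going from the gas phase to a conductor-like polarizable continuum model of toluene at B3LYP-D3(BJ)/def2-SVP, in electronic energy, raises the barrier, counted from the reactant at its lowest located minimum, by 1.9 kcal/mol. Next, going from the gas phase to the SMD (solvation model based on density) continuum model of toluene at B3LYP-D3(BJ)/def2-SVP, in electronic energy, raises the barrier, counted from the reactant at its lowest located minimum, by 2.9 kcal/mol. For the other solvent, going from the gas phase to a conductor-like polarizable continuum model of acetonitrile at B3LYP-D3(BJ)/def2-SVP, in electronic energy, raises the barrier, counted from the reactant at its lowest located minimum, by 3.5 kcal/mol. Last, going from the gas phase to the SMD (solvation model based on density) continuum model of acetonitrile at B3LYP-D3(BJ)/def2-SVP, in electronic energy, raises the barrier, counted from the reactant at its lowest located minimum, by 4.7 kcal/mol.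

Where does the step lead? The step ends with a reaction energy in electronic energy between the separate, relaxed molecules of the two sides at ωB97M-V/def2-TZVP//B3LYP-D3(BJ)/def2-SVP in the gas phase that comes to 19.7 kcal/mol. The blind forecast of 8.0 kcal/mol for the reaction energy in electronic energy between the separate, relaxed molecules of the two sides at ωB97M-V/def2-TZVP//B3LYP-D3(BJ)/def2-SVP in the gas phase was 11.7 kcal/mol too low. The path shows a reaction energy in electronic energy between the minima at the two ends of the path at ωB97M-V/def2-TZVP//B3LYP-D3(BJ)/def2-SVP in the gas phase that comes to 20.1 kcal/mol. Its geometry level has a reaction energy in electronic energy between the minima at the two ends of the path at B3LYP-D3(BJ)/def2-SVP in the gas phase that comes to 25.4 kcal/mol.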